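The reactant side holds an azide that carries a cyanomethyl group on one end nitrogen, and a vinyl ether whose oxygen bears an isopropyl group. The whole step as drawn is `N#CC[N:3]=[N+:5]=[N-:7].CC(C)O[CH:8]=[CH2:6]>>CC(C)O[C@H:8]1[N:3](CC#N)[N:5]=[N:7][CH2:6]1`. The three azide nitrogens and the two alkene carbons close a five-membered ring, and the bonds that form are N3-C8 and N7-C6. For the starting point, at the reactant end of the path the two partners lie side by side in one complex.

Reactant end of the path, transition state, product end: in that order, the Wiberg orders (IAO basis, at B3LYP-D3(BJ)/def2-SVP) of the bonds that change: N3-C8 0.00, 0.22, 0.94; N7-C6 0.00, 0.46, 1.00; N3-N5 1.51, 1.39, 1.14; C8-C6 1.86, 1.43, 0.98; N5-N7 2.33, 2.00, 1.81. N7-C6 joins the free end nitrogen of the azide to the methylene end of the alkene, while N3-C8 joins the nitrogen that bears the cyanomethyl group to the carbon that bears the isopropoxy group. In the calculation, at the transition state N7-C6, which forms, has gone through 46% of its change in bond order, the most among the bonds that form or break, and N3-C8, which forms, through 23%, the least. The synchronicity at the transition state is 0.68: it is counted only over the bonds that form or break (N3-C8 and N7-C6), not over those that only change their order, and 1 would mean that all of them have gone through the same share of their change in bond order. The transition state has a single imaginary frequency of 325i cm-1; of the stretching of the two forming bonds in that mode N7-C6 makes up the largest share, 73%.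

In e, and once more in the order reactant end of the path, transition state, product end, the labelled atoms bear these IAO charges, at B3LYP-D3(BJ)/def2-SVP: N3 -0.29, -0.28, -0.12; N5 0.33, 0.14, -0.02; N7 -0.15, -0.17, -0.19; C8 0.07, 0.13, 0.15; C6 -0.39, -0.34, -0.20. N5 is the middle nitrogen of the azide, drawn with a formal positive charge and flanked by N3 and N7; in the ring it is drawn neutral, with a double bond to N7. By the computed charges, the largest shift toward negative charge among the labelled atoms on the way to the transition state is N5's: 0.19 e. The Wiberg orders of an atom's own changing bonds, summed at the reactant end of the path, then at the transition state, then at the product end: N5 (N3-N5 and N5-N7): 3.84, 3.39, 2.95, with a value at the transition state that is neither its lowest nor its highest by as much as 0.10.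

For the ring closure between the azide and the vinyl ether the calculation gives a barrier of 16.9 kcal/mol in electronic energy above the separated molecules at ωB97M-V/def2-TZVP//B3LYP-D3(BJ)/def2-SVP in the gas phase.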